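`[Pd:1](<-[P:3](C(C)(C)C)(C(C)(C)C)C(C)(C)C)([C@H:2]([CH2:6]c1cn2ccnc2c(C(N[C@@H]2CN3CCC2CC3)=O)c1)C(OC)=O)[Br:4]>>[PdH:1]<-1(<-[P:3](C(C)(C)C)(C(C)(C)C)C(C)(C)C)([Br:4])<-[CH:2](=[CH:6]1c1cn2ccnc2c(c1)C(N[C@H]1C2CCN(C1)CC2)=O)C(OC)=O`

Starting at the far end of the drawing, a cage amine with a nitrogen at its bridgehead holds an amide nitrogen on one of its ring carbons. The amide carbonyl sits on one ring of a fused aromatic pair, the two rings sharing a nitrogen, and that ring also carries C6, which bears H6 and a further hydrogen. C6 is bonded to C2, C2 bears a methyl ester, and C2 is bonded to Pd1, where the walk ends. As drawn, the step is a beta-hydride elimination at palladium. The ligands of Pd1 at the start include tri-tert-butylphosphine and bromide. The drawing leaves it out, but at the start H6 and C6 are already held by Pd1, an agostic contact. In the drawing Pd1-H6 forms while C6-H6 breaks; C6 joins Pd1 as part of the bound alkene. This is a single step of the cycle, from a complex treated as formed. On Pd1, C2 lies opposite P3 at the start and the former H6 opposite Br4 at the end; rearranged forms were left out. At the end the two groups on the bound alkene stand on opposite sides of the double bond. The neural network potential OrbMol v2 yielded both geometries and energies.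

The forecaster worked from the kind of step, the drawing and a short note on the start, with no number to hand. It reasoned that the carbon-hydrogen bond was already activated by its contact with the metal, that no ligand had to leave and no site had to open, and it took the step as mainly a transfer of H6 across a tight ring onto Pd1, which pointed to a small barrier. It judged the bulk of the phosphine a minor cost, as the product added only a compact hydride and a side-on alkene. It saw relief in the exchange of partners: two strong donors faced each other at the start, whereas at the end a weaker alkene donor stood opposite phosphorus and the strong hydride stood opposite the weak bromide. It also counted the conjugation of the new alkene with the ester and the heteroaromatic ring as a help to the product. Against all this it set the strongly held, ester-stabilised alkyl at C2 and the lost carbon-hydrogen bond, and it settled on a small barrier and a slightly uphill step. That uphill course led it to place the saddle somewhat late, with Pd1-H6 almost a full hydride bond and C6-H6 well stretched.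

The forecast can now be tested against the calculation, energies first and distances after. OrbMol v2 aims to copy ωB97M-V/def2-TZVPD; a small network trained at this level on similar steps corrected the electronic energies. Zero-point energy is not part of the electronic energies, while a hydrogen moves in this step. Gas-phase electronic energy is meant, measured from the first minimum. The path opens with a climb of 3.1 kcal/mol to the saddle point. The barrier is that of a single initial conformer. The guess of 5.0 kcal/mol for the barrier came out 1.9 kcal/mol too high. The second minimum sits 1.1 kcal/mol above the first. The guess for the end minus the start, 2.0 kcal/mol, was 0.9 kcal/mol too high. In one direction, forward or back, the barrier is near the error of the method.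

How far has H6 travelled at the saddle point? C6-H6 is 1.20 Å in the reactant form and 1.66 Å in the transition state. The guess of 1.47 Å for C6-H6 at the transition state ended up 0.19 Å too short. At the transition state Pd1-H6 is 1.54 Å, in the product form 1.51 Å. For Pd1-H6 at the saddle point the forecast stood at 1.60 Å, 0.06 Å too long. The remaining distances around the metal complete the account. Pd1-C6 passes from 2.29 Å in the reactant form to 2.25 Å at the saddle point. In the reactant form Pd1-C2 is 2.04 Å, at the transition state 2.16 Å, in the product form 2.31 Å. C2-C6 goes from 1.48 Å in the reactant form to 1.40 Å at the saddle and to 1.36 Å in the product form. At the saddle point Pd1-Br4 is 2.51 Å; it is 2.45 Å in the reactant form and 2.55 Å in the product form. Pd1-P3 moves from 2.40 Å in the reactant form to 2.34 Å at the saddle point and to 2.30 Å in the product form.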